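How far along its path does the saddle point of the step `Cl[C:2](=[CH2:1])[CH:8]=[O:5].C1C[CH:7]=[CH:6]O1>>Cl[C:2]1=[CH:8][O:5][C@@H:6]2OCC[C@@H:7]2[CH2:1]1` lie, and where does that stand among the steps of its class?

The bonds to be made are C1-C7 and O5-C6. No bond breaks outright: C1-C2, C8-O5 and C7-C6 each drop to a single bond, and C2-C8 rises to a double bond. One molecule, `C=C(Cl)C=O`, is an unsaturated aldehyde with chlorine on its central carbon. The other, `C1=COCC1`, is a five-membered cyclic enol ether. The product, `ClC1=CO[C@@H]2OCC[C@@H]2C1`, is a bicycle in which a six-membered ring and a five-membered ring share one bond.

The step drawn here, read from left to right, is a hetero-Diels-Alder reaction of a heterodiene with an alkene.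

The heterodiene is the chain of four atoms C1, C2, C8 and O5. C1 is its methylene end and bears two hydrogens and no other group. C2 bears the chlorine and stands between C1 and C8. C8 is the aldehyde carbon and bears one hydrogen. O5 is the carbonyl oxygen at the other end of the chain and bears nothing else. The alkene is the pair C7 and C6 in the five-membered ring. C6 bears one hydrogen and is bonded to the ring oxygen. C7 bears one hydrogen and is bonded to a ring methylene group, and a second methylene group links that one to the ring oxygen.

In the product the new six-membered ring runs through C1, C2, C8, O5, C6 and C7. C1 is now a methylene group between C2 and C7. The chlorine stays on C2, and C8 keeps its hydrogen and is singly bonded to O5. C6 now carries two oxygens, O5 and the ring oxygen, as well as its hydrogen. The five-membered ring comes through whole, with C7-C6 as the bond it shares with the new ring. At the saddle point the reacting atoms form a ring of six atoms, and the arrangement is endo.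

Energies are electronic, at B3LYP-D3(BJ)/def2-SVP in the gas phase, counted from the complex of the two partners; how far a bond has come means the share made of its change in Wiberg bond order between the path's two ends. This step's barrier is 15.2 kcal/mol and its reaction energy -27.6 kcal/mol. At the saddle point C1-C7 measures 1.96 Å (bond order 0.51) and O5-C6 measures 2.53 Å (bond order 0.14). The 165 steps of its class, computed alike, have a median of 35% for how far the two forming bonds have come at the saddle point, and eight of ten lie between 28% and 42%; here it is 33% on the mean: this step lies inside that span. Cut in two at their median reaction energy, -29.0 kcal/mol, these steps part so: the more downhill half has its saddle points at a median of 30%, the other half at 39%: in this class the bonds have come less far at the saddle points of the more downhill steps; this step is of the less downhill half. Beside two other classes computed alike, from the most downhill on, each with its median reaction energy and the median of how far the bonds have come at its saddle points: 223 steps of the kind a 1,3-dipolar cycloaddition of a nitrone to an alkyne: -43.3 kcal/mol, 31%; this step's own class, 165 steps: -29.0 kcal/mol, 35%; 49 steps of the kind a loss of carbon monoxide from a pyrrole-2,3-dione to an imidoylketene: +39.7 kcal/mol, 75%. Of every 100 steps of this step's class 63 have the bond in C1-C7's place further along at the saddle point, 0 the one in O5-C6's place, and in 37 the two are level or no call can be made; in this step C1-C7 is the further along. A next step of this step's class has 7 points to allow for around the class's median: eight of ten or more of its steps keep within that; less far the more downhill that next step is. At the more reliable ωB97M-V/def2-TZVP the median reaction energy for the loss of carbon monoxide from a pyrrole-2,3-dione to an imidoylketene would be about +31 kcal/mol in place of +39.7 kcal/mol.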